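I begin with what is drawn. `CS(=O)(=O)[N:6]=[N+:8]=[N-:7]` bears a sulfonyl group on N6, and N8 stands between N6 and the bare terminal nitrogen N7. `CS(=O)(=O)[C:3](C)=[CH2:4]` bears a methyl group and a sulfonyl group on C3, and its other alkene carbon, C4, is a bare methylene end. So the azide has one substituted end and one free end, and the alkene has the same.

That gives two ways of joining them. On the substituted carbon at substituted nitrogen path, N6-C3 forms and N7-C4 forms: `CS(=O)(=O)[N:6]=[N+:8]=[N-:7].CS(=O)(=O)[C:3](C)=[CH2:4]>>CS(=O)(=O)[N:6]1[N:8]=[N:7][CH2:4][C@:3]1(C)S(C)(=O)=O`. On the substituted carbon at terminal nitrogen path, N6-C4 forms and N7-C3 forms: `CS(=O)(=O)[N:6]=[N+:8]=[N-:7].CS(=O)(=O)[C:3](C)=[CH2:4]>>CS(=O)(=O)[N:6]1[N:8]=[N:7][C@:3](C)(S(C)(=O)=O)[CH2:4]1`. Each product is a five-membered ring of N6, N8, N7, C3 and C4. In one product C3 stands next to N6, and in the other it stands next to N7. Both paths make two new bonds. On both, C3-C4 drops to a single bond and N6-N8 drops to a single bond. In each transition state the reacting atoms form a ring of five atoms.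

Then I ask what a forecaster expected from these structures alone. The forecaster reasoned that C4 would be the electrophilic end of the alkene. It reasoned that N6 would be the more nucleophilic nitrogen and that N7 would be the more electrophilic end. That pairing would join N6 to C4 and N7 to C3. The forecaster argued that joining C3 to N6 would force two sulfonyl groups and a methyl group into one corner of the transition state. The forecaster expected that the substituted carbon at terminal nitrogen path would have the lower barrier, and it guessed a definite gap between the two.

The level is ωB97M-V/def2-TZVP//B3LYP-D3(BJ)/def2-SVP in the gas phase, the energies are given in electronic energy and a barrier is counted from the separated molecules, unless something else is named. The blind forecast that the substituted carbon at terminal nitrogen path would have the lower barrier does not hold: the barrier in electronic energy above the separated molecules at ωB97M-V/def2-TZVP//B3LYP-D3(BJ)/def2-SVP in the gas phase on the substituted carbon at substituted nitrogen path, 17.1 kcal/mol, is lower than that on the substituted carbon at terminal nitrogen path, 18.2 kcal/mol. On the size of the gap, the blind forecast of 3.0 kcal/mol for the gap by which the substituted carbon at terminal nitrogen path would lie below the other, both barriers taken in electronic energy above the separated molecules at ωB97M-V/def2-TZVP//B3LYP-D3(BJ)/def2-SVP in the gas phase, came out 4.1 kcal/mol too large.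

I set the two barriers down as one comparison. In the calculation, the barrier in electronic energy above the separated molecules at ωB97M-V/def2-TZVP//B3LYP-D3(BJ)/def2-SVP in the gas phase of the substituted carbon at terminal nitrogen path lies 1.1 kcal/mol above that of the substituted carbon at substituted nitrogen path. I commit to the result: the substituted carbon at substituted nitrogen path is favoured over the substituted carbon at terminal nitrogen path, of the paths computed.

I now look inside the two transition states. The bond orders are of Wiberg's kind, in the IAO basis and the charges are IAO charges, at B3LYP-D3(BJ)/def2-SVP. The transition state is early in both paths. Next I take the progress of the forming bonds. On average the two forming bonds stand at 39% of their change in bond order at the transition state of the substituted carbon at substituted nitrogen path, and on average the two forming bonds stand at 34% of their change in bond order at the transition state of the substituted carbon at terminal nitrogen path. Next comes the balance between those bonds. The synchronicity at the transition state of the substituted carbon at substituted nitrogen path, 0.85, is smaller than that at the transition state of the substituted carbon at terminal nitrogen path, 0.92.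

Then the charges, atom by atom. On the substituted carbon at substituted nitrogen path, C3 and C4 show a charge of -0.14 e on C3 at the transition state of the substituted carbon at substituted nitrogen path and a charge of -0.28 e on C4. On the substituted carbon at terminal nitrogen path, C3 and C4 show a charge of -0.22 e on C3 at the transition state of the substituted carbon at terminal nitrogen path and a charge of -0.22 e on C4. I move to the terminal nitrogen: the charge on N7 at the transition state of the substituted carbon at substituted nitrogen path, -0.12 e, is more positive than that at the transition state of the substituted carbon at terminal nitrogen path, -0.16 e. At the substituted nitrogen, the charge on N6 at the transition state of the substituted carbon at substituted nitrogen path, -0.46 e, is more negative than that at the transition state of the substituted carbon at terminal nitrogen path, -0.41 e.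

Does the charge on N6 go along with the barrier?

In this pair the lower barrier in electronic energy above the separated molecules at ωB97M-V/def2-TZVP//B3LYP-D3(BJ)/def2-SVP in the gas phase goes with the more negative charge on N6 at the transition state.

Now the reaction energies: the reaction energy in electronic energy between the separate, relaxed molecules of the two sides at ωB97M-V/def2-TZVP//B3LYP-D3(BJ)/def2-SVP in the gas phase on the substituted carbon at terminal nitrogen path, -31.2 kcal/mol, is lower than that on the substituted carbon at substituted nitrogen path, -27.7 kcal/mol. One more comparison of barriers stands open. The barrier in electronic energy above the separated molecules at B3LYP-D3(BJ)/def2-SVP in the gas phase on the substituted carbon at terminal nitrogen path, 9.0 kcal/mol, is higher than that on the substituted carbon at substituted nitrogen path, 6.1 kcal/mol.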